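`Clc1ccccc1[N+:7]([CH-:3][CH:6]=[CH2:1])=[CH2:9]`

An aryl ring with a chlorine on the carbon next to its point of attachment sits on N7, and N7 also links the two carbon arms of the reactant, as the reaction drawn out shows: `Clc1ccccc1[N+:7]([CH-:3][CH:6]=[CH2:1])=[CH2:9]>>Clc1ccccc1[N:7]1[CH:3]=[CH:6][CH2:1][CH2:9]1`. The step drawn here, read from left to right, is a 1,5-electrocyclisation of a C-vinyl azomethine ylide. The reactant `[CH2:1]=[CH:6][CH-:3][N+:7](=[CH2:9])c1ccccc1Cl` has no ring besides the aryl ring. N7 bears a formal positive charge and is double-bonded to C9, a methylene end with two hydrogens and no other substituent. The other arm starts at C3, which bears a formal negative charge and one hydrogen. C3 is joined to C6, a carbon with one hydrogen, and C6 is double-bonded to C1, a second methylene end. The product `Clc1ccccc1[N:7]1[CH:3]=[CH:6][CH2:1][CH2:9]1` has no formal charges, and its new five-membered ring is made of N7, C3, C6, C1 and C9. One new bond appears: C9-C1 forms and closes the ring. No bond breaks outright as drawn. N7-C9 drops to a single bond, and C6-C1 drops to a single bond. C3-C6 rises to a double bond, and this double bond lies inside the new ring. Each reaction energy is taken between the reactant and the product, each at its lowest located minimum; all energies are electronic energies in the gas phase; the geometries come from B3LYP-D3(BJ)/def2-SVP and stay the same at both levels. For this step the calculation gives a reaction energy of -41.7 kcal/mol at B3LYP-D3(BJ)/def2-SVP and of -37.9 kcal/mol at B3LYP-D3(BJ)/def2-TZVP: a shift of +3.8 kcal/mol. Within the class, over 124 counted steps, shifts run from +2.3 kcal/mol to +3.9 kcal/mol in eight cases of ten, with a median of +2.9 kcal/mol; this step is among those counted and lies inside that span. Given a further step of the class, its reaction energy at B3LYP-D3(BJ)/def2-SVP plus 2.9 kcal/mol stands for the one at B3LYP-D3(BJ)/def2-TZVP; 1.0 kcal/mol is the margin (how far that span reaches from its median); what the margin covers is the shift's spread among the counted steps, not the error of either level. Worked on this step, -41.7 kcal/mol plus 2.9 kcal/mol makes -38.8 kcal/mol, against -37.9 kcal/mol at B3LYP-D3(BJ)/def2-TZVP; the two values lie 0.9 kcal/mol apart, inside the margin.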